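Which bonds can form when the ketene `O=[C:7]=[C:8](F)F` meets the alkyne `[CH:1]#[C:3]C(C)(C)C1CC1`, and how high is the barrier on each way of joining them?

Both paths start from these two molecules, and each path forms two bonds. In the ketene, C7 is the carbonyl carbon and C8 carries the two fluorines, with a double bond between them. In the alkyne, C1 is the terminal carbon with its hydrogen, and C3 is joined to the carbon that carries two methyl groups and the cyclopropyl ring. On both paths C8-C7 drops to a single bond, and C1-C3 goes from a triple bond to a double bond. Both products contain a four-membered ring with a ketone group and a ring carbon bearing two fluorines.

The fork lies in which alkyne carbon goes to which ketene carbon. On the unsubstituted carbon to carbonyl carbon path, `O=[C:7]=[C:8](F)F.CC(C)(C1CC1)[C:3]#[CH:1]>>CC(C)(C1CC1)[C:3]1=[CH:1][C:7](=O)[C:8]1(F)F`, C7-C1 and C8-C3 form, and C3 ends next to the fluorine-bearing ring carbon in the product `CC(C)(C1=CC(=O)C1(F)F)C1CC1`. On the substituted carbon to carbonyl carbon path, `O=[C:7]=[C:8](F)F.CC(C)(C1CC1)[C:3]#[CH:1]>>CC(C)(C1CC1)[C:3]1=[CH:1][C:8](F)(F)[C:7]1=O`, C7-C3 and C8-C1 form, and C3 ends next to the carbonyl carbon in the product `CC(C)(C1=CC(F)(F)C1=O)C1CC1`.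

Three things are open. Where does each transition state stand between the starting molecules and the product? How high is each barrier? Of the two new bonds on each path, which has come further?

By bond order is meant the Wiberg bond order in the IAO basis, by charge the IAO charge, at B3LYP-D3(BJ)/def2-SVP. Following both paths from the two molecules, the calculation finds that the transition state is early in both paths.

Now the heights. What follows is electronic energy at ωB97M-V/def2-TZVP on geometries from B3LYP-D3(BJ)/def2-SVP in the gas phase, with each barrier counted from the separated molecules, wherever nothing else is named. Set side by side, the barrier in electronic energy above the separated molecules at ωB97M-V/def2-TZVP//B3LYP-D3(BJ)/def2-SVP in the gas phase on the substituted carbon to carbonyl carbon path, 6.5 kcal/mol, and that on the unsubstituted carbon to carbonyl carbon path, 5.5 kcal/mol, are about the same. As for the gap, the barrier in electronic energy above the separated molecules at ωB97M-V/def2-TZVP//B3LYP-D3(BJ)/def2-SVP in the gas phase of the unsubstituted carbon to carbonyl carbon path and that of the substituted carbon to carbonyl carbon path lie 1.0 kcal/mol apart, which counts as about the same. On the question of which way round the two molecules join, the unsubstituted carbon to carbonyl carbon path and the substituted carbon to carbonyl carbon path lie too close to name a winner.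

What sets the two transition states apart? Each has one forming bond to C7 and one to C8. On the path that pairs C1 with the carbonyl carbon, at the transition state of the unsubstituted carbon to carbonyl carbon path, C8-C3 is less advanced than C7-C1. On the path that pairs C3 with the carbonyl carbon, C7-C3 is further along than C8-C1 at the transition state of the substituted carbon to carbonyl carbon path.

The two alkyne carbons can be compared as well. The calculation has a charge of -0.20 e on C1 at the transition state of the unsubstituted carbon to carbonyl carbon path beside a charge of 0.08 e on C3. The other path shows a charge of -0.15 e on C1 at the transition state of the substituted carbon to carbonyl carbon path beside a charge of 0.04 e on C3. Beyond these charges, the two paths are about the same in the mean share of their change in bond order that the two forming bonds have made, the charge on C8, the charge on C7 and the synchronicity, all at the transition state.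

And the two products, which are isomers of one another? The reaction energy in electronic energy between the separate, relaxed molecules of the two sides at ωB97M-V/def2-TZVP//B3LYP-D3(BJ)/def2-SVP in the gas phase on the substituted carbon to carbonyl carbon path, -73.3 kcal/mol, and that on the unsubstituted carbon to carbonyl carbon path, -73.3 kcal/mol, are about the same.

A second pair of barriers closes the answer: the barrier in electronic energy above the separated molecules at B3LYP-D3(BJ)/def2-SVP in the gas phase on the substituted carbon to carbonyl carbon path, 2.2 kcal/mol, is higher than that on the unsubstituted carbon to carbonyl carbon path, 0.8 kcal/mol.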